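Bonds to make and break, reading off `C[BH-:5](C)[N+:7](c1ccccc1F)=[CH2:6]>>C[B:5](C)[N:7](c1ccccc1F)[CH3:6]`: H5-C6 forms and B5-H5 breaks, and C6-N7 drops to a single bond in the same step. One molecule goes in and one comes out. In the reactant, B5 is a four-bonded boron with a formal negative charge. It bears two methyl groups and H5, and its fourth bond goes to N7. N7 carries the formal positive charge and has three neighbours: B5, C6 and a benzene ring, with C6 attached through a double bond. That ring has a fluorine on the carbon next to the one bonded to N7, an ortho position relative to the nitrogen. C6 is a bare methylene end with two hydrogens and no other substituent. B5 and C6 are both neighbours of N7, and H5 travels between those two atoms, across the nitrogen. The product is a neutral molecule with no formal charges. What is new in it is the methyl group at C6, which now bears three hydrogens, and a three-bonded boron at B5, which has given up its hydrogen.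

A card (the numbers of one class's reactions, counted together) of this reaction's class rests on 37 reactions that we have computed ourselves; each is, as drawn, a hydride shift from boron to carbon in the Lewis adduct of a borane and an imine; these reactions all start from the adduct of borane or dimethylborane and an imine of formaldehyde, and have their barrier counted from that adduct, not from the free reactants. Electronic energies throughout, at ωB97M-V/def2-TZVP//B3LYP-D3(BJ)/def2-SVP in the gas phase; barriers are measured from the minimum at the reactant end of the path. The card's median barrier is 25.5 kcal/mol, and eight of ten of its barriers lie between 22.3 kcal/mol and 27.5 kcal/mol. For a member left out, the estimate by the others' median lies 1.9 kcal/mol from its calculated barrier on the mean; it comes within two kcal/mol for 68% of the members. Made without this reaction, the estimate is 25.6 kcal/mol. The calculation on this reaction itself puts the barrier at 23.7 kcal/mol. This reaction's barrier falls inside the span of eight of ten of the card's barriers. Estimate and calculation lie 1.9 kcal/mol apart, the estimate too high; on the mean the card errs by 1.9 kcal/mol, so this miss is about as large. At the saddle point, for H5-C6 the card's middle eight tenths run from 1.89 Å to 2.07 Å, the card's estimate is 1.96 Å, the calculated length 1.92 Å; for B5-H5 the card's middle eight tenths run from 1.25 Å to 1.27 Å, the card's estimate is 1.26 Å, the calculated length 1.26 Å.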